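In `CC[C:8]#[N+:7][CH-:3]/[C:9](C)=[N:6]/c1ccc(C#N)cc1>>CC[c:8]1[n:7][cH:3][c:9](C)[n:6]1-c1ccc(C#N)cc1`, the reactant carries an ethyl group on C8, a hydrogen on C3, a methyl group on C9 and, on N6, a benzene ring with a cyano group para to the point of attachment. As drawn, from left to right, this step is a ring closure of a C-imidoyl nitrile ylide to an imidazole. The reactant is an open chain of five atoms, running C8, N7, C3, C9, N6, with the ethyl and cyanophenyl groups at its two ends. C8 is joined to N7 by a triple bond, and N7 bears the formal positive charge. C3, next along, bears the formal negative charge and is joined to C9 by a single bond. C9 is joined to N6 by a double bond. C8 and N6 have no bond between them in the reactant. The new bond C8-N6 forms between these two chain ends, so a five-membered ring closes. C9-N6 drops to a single bond, and C3-C9 rises to a double bond. C8-N7, a triple bond in the reactant, is a double bond in the Kekulé drawing of the product. The product is a neutral imidazole, with both formal charges gone. N6 is now a ring nitrogen bonded to C8 and C9 and bearing the cyanophenyl group, while N7 is a ring nitrogen with two neighbours, C8 and C3, and no substituent. Both barriers count from the reactant at its lowest located minimum, at B3LYP-D3(BJ)/def2-SVP, with geometries and harmonic frequencies of that level, as an ideal gas at 298.15 K and 1 atm; in this class one molecule passes through the saddle point. Zero-point energy, thermal enthalpy and entropy all change on the way up; the first two changes, and minus the temperature times the third, make the electronic barrier a free energy of activation. This step's barrier: 1.3 kcal/mol in electronic energy, 2.2 kcal/mol in free energy; the correction is +0.9 kcal/mol. The entropy term alone comes to +1.6 kcal/mol: a single molecule keeps its translation and nearly all its rotation on the way to the saddle point. 77 steps of the class are counted: their median correction is +0.6 kcal/mol, and four of five run from +0.1 kcal/mol to +1.2 kcal/mol; this step's correction lies inside that range. With 0.6 kcal/mol added, the electronic barrier met the barrier in free energy within 0.6 kcal/mol in at least four of five counted steps; the same serves for a further step of the class. Here: 1.3 kcal/mol plus 0.6 kcal/mol makes 1.9 kcal/mol, against 2.2 kcal/mol computed: 0.3 kcal/mol apart, inside the margin.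

How often such an estimate holds was counted on some computed cases of the class; for further cases it may hold less often.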